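Notes on a fork with a single start. Both paths leave from `[Cl:4][C:1][CH2:8]C1CC1`, and they differ in the name of the alkene they end on: one is the E-alkene path, the other the Z-alkene path.

Read the start with care. C1 carries the chlorine and is bonded to C8, and those two neighbours are all it has as drawn. C8 is a methylene carbon with H8 on it, and it also bears the cyclopropyl group. That ring has three members. The start has no double bond, hence no E-alkene or Z-alkene name; the name belongs to the drawn product alone.

The E-alkene path as drawn is `Cl[C:1][CH2:8]C1CC1>>Cl/[CH:1]=[CH:8]/C1CC1`. The Z-alkene path as drawn is `C1CC1[CH2:8][C:1][Cl:4]>>C1CC1/[CH:8]=[CH:1]\[Cl:4]`.

In both drawings H8 moves from C8 to C1: H8-C8 breaks, H8-C1 forms, and C8-C1 rises to a double bond. So this is one hydrogen shift between neighbouring carbons, with the same atoms in the same roles on each path. Now count neighbours in the products. C1 holds the chlorine, the former H8 and C8, while C8 holds its remaining hydrogen, C1 and the ring. The difference lies across the new double bond: in `Cl/C=C/C1CC1` the chlorine and the ring stand on opposite sides, and in `Cl/C=C\C1CC1` they stand on the same side.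

That leaves some open questions. How high is the barrier on each path? Do the two barriers stand apart? Where does each transition state sit between start and product, and do the paths differ in how far the bonds at H8 have come? And how do the two products compare in energy?

Time for energies. What follows is electronic energy at ωB97M-V/def2-TZVP on geometries from B3LYP-D3(BJ)/def2-SVP in the gas phase, with each barrier counted from the reactant at its lowest located minimum, wherever nothing else is named.

Setting the two paths side by side, the barrier in electronic energy above the reactant at its lowest located minimum at ωB97M-V/def2-TZVP//B3LYP-D3(BJ)/def2-SVP in the gas phase on the Z-alkene path, 6.7 kcal/mol, and that on the E-alkene path, 7.2 kcal/mol, are about the same. As for the gap between them, the barrier in electronic energy above the reactant at its lowest located minimum at ωB97M-V/def2-TZVP//B3LYP-D3(BJ)/def2-SVP in the gas phase of the E-alkene path and that of the Z-alkene path lie 0.5 kcal/mol apart, which counts as about the same. On the fork itself, the Z-alkene path and the E-alkene path lie too close to name a winner.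

Next, the transition states themselves. Each one has H8 on its way between C8 and C1, and the bond changes need a common measure. The bond orders are of Wiberg's kind, in the IAO basis, at B3LYP-D3(BJ)/def2-SVP. On the place of the saddle point along the path, the transition state is central in both paths. For the bonds at H8, the two paths are about the same in the mean share of their change in bond order that the two forming and breaking bonds have made, the share of its change in bond order that H8-C1 has made, the share of its change in bond order that H8-C8 has made and the synchronicity, all at the transition state.

Now the products, the two arrangements across C8-C1, with identical connectivity as drawn. The reaction energy in electronic energy between the reactant and the product, each at its lowest located minimum at ωB97M-V/def2-TZVP//B3LYP-D3(BJ)/def2-SVP in the gas phase on the Z-alkene path, -60.2 kcal/mol, is lower than that on the E-alkene path, -58.4 kcal/mol.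

Last entry for these notes: the two barriers again, now from the method behind the geometries. The barrier in electronic energy above the reactant at its lowest located minimum at B3LYP-D3(BJ)/def2-SVP in the gas phase on the Z-alkene path, 7.0 kcal/mol, is lower than that on the E-alkene path, 8.3 kcal/mol.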